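The bond to make and the bond to break can be named by their atom labels once the reaction is drawn: `CC(C)(C)/[CH:8]=[CH:2]/[CH2:3][N:7]=[N+:6]=[N-:9]>>CC(C)(C)[C@@H:8]([CH:2]=[CH2:3])[N:9]=[N+:6]=[N-:7]`.

The step drawn here, read from left to right, is a [3,3]-sigmatropic shift of an allylic azide (Winstein rearrangement).

N9-C8 is the bond to make, and N7-C3 is the bond to break. The reactant is an open-chain allylic azide. C8 carries a tert-butyl group and one hydrogen, and a double bond, drawn trans, joins it to C2. C2 is joined to C3, a methylene carbon, and C3 holds the azide through N7. The azide is a chain of three nitrogens, N7, N6 and N9, with the positive formal charge on N6 and the negative one on the free end, N9. In the product N9 is the nitrogen on carbon, and N7 is the free end with the negative formal charge. C2-C8 drops to a single bond and C3-C2 rises to a double bond, which makes C3 the methylene end of a vinyl group. C8 now bears four different groups: the tert-butyl group, a hydrogen, the vinyl group and the azide. It is a stereocentre, and the product is drawn as one enantiomer.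

The level is B3LYP-D3(BJ)/def2-SVP throughout, and the kind of energy is electronic; barriers are heights above the reactant at its lowest located minimum; a solvent model enters by single points alone, on the geometries optimised in the gas phase.

For this step a barrier of 23.5 kcal/mol in the gas phase stands beside one of 22.8 kcal/mol in a conductor-like polarizable continuum model of toluene, a shift of -0.7 kcal/mol with the change of medium.

In the class as counted, 140 steps, a median shift of -0.9 kcal/mol is found, and a span of -1.4 kcal/mol to -0.4 kcal/mol for eight of ten; this step belongs to those counted and lies within that span.

With a further step of the class in view, the class's rule gives that step's barrier in the conductor-like model of toluene as the one in the gas phase less 0.9 kcal/mol, plus or minus 0.5 kcal/mol, the span's greatest distance from the median; that margin is on the change of medium alone; the margin of this class is larger than half of its median shift (0.5 kcal/mol against 0.9 kcal/mol): in eight of ten counted steps the barrier shifts the same way, by -1.4 kcal/mol at one end and -0.4 kcal/mol at the other.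

Worked through for this step, 23.5 kcal/mol less 0.9 kcal/mol equals 22.6 kcal/mol, beside 22.8 kcal/mol computed in the conductor-like model of toluene, and that leaves 0.2 kcal/mol, inside the margin; with nothing taken off the gap would be 0.7 kcal/mol.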